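`CO[C:4]1=[N:6][C@@H:8](C[Si](C)(C)C)[CH2:9]1`

The bond to be broken is C9-C8, and it is the only one: no connection arises between atoms that are unbonded in the reactant. In the same step, C9-C4 rises to a double bond, N6-C8 rises to a double bond, and C4-N6 drops to a single bond.

The reactant, `COC1=N[C@@H](C[Si](C)(C)C)C1`, is a four-membered ring of three carbons and one nitrogen, with one double bond inside the ring. In the labelled form, `CO[C:4]1=[N:6][C@@H:8](C[Si](C)(C)C)[CH2:9]1`, the ring runs from C4 to N6, on to C8, on to C9 and back to C4. C4 carries a methoxy group through its oxygen, and the double bond of the ring stands between this carbon and N6. The nitrogen bears no substituent beyond its two ring neighbours. C8 carries one hydrogen and a trimethylsilylmethyl group, in which a methylene carbon links the ring to a silicon atom with three methyl groups. With four different substituents, C8 is a stereocentre. C9 is a ring methylene carbon with two hydrogens and no other group.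

The product, `CO[C:4](/[N:6]=[CH:8]/C[Si](C)(C)C)=[CH2:9]`, is an isomer of the reactant: no atom enters or leaves, and the ring is gone. What remains is an open chain in which C9, C4, N6 and C8 stand in that order, with double bonds at both ends and a single bond in the middle. C9 is now a terminal methylene carbon, and it keeps its two hydrogens. The methoxy group stays on C4, which stands between C9 and the nitrogen. C8 keeps its hydrogen and the trimethylsilylmethyl group at the far end of the chain, and it is a stereocentre no longer. As drawn, C4 and the side chain lie trans across the double bond between N6 and C8.

41 reactions that we have computed ourselves make up a card of this reaction's class: each, as drawn, a four-electron ring opening of a 1-azetine, each with a path that joins its two ends; all of them are computed here along the path that forms the new carbon-nitrogen double bond in the (E) form, and start from a 2-methoxy-1-azetine with a group at position 4. At ωB97M-V/def2-TZVP//B3LYP-D3(BJ)/def2-SVP in the gas phase, all energies are electronic; a barrier counts from the minimum at the reactant end of the path. From 27.7 kcal/mol to 38.9 kcal/mol run the middle eight tenths of the card's barriers; the median of all is 34.8 kcal/mol. Tried on its own members, each left out in turn, the median of the others misses the calculated barrier by 2.9 kcal/mol on the mean; 54% of these estimates lie within two kcal/mol. For this reaction the estimate, the median of the other members, is 34.8 kcal/mol. Calculated, the barrier is 34.4 kcal/mol. This barrier lies inside the span in which eight of ten of the card's barriers lie. The estimate missed by 0.4 kcal/mol, too high; that is smaller than the card's mean error of 2.9 kcal/mol. At the saddle point, for C9-C8 eight of ten of the card's reactions have 2.12 Å to 2.17 Å, the card estimates 2.16 Å, and the calculation gives 2.16 Å. The saddle point is central, judged by how far the bond changes have come.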